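`C[c:7]1[o:2][c:5](=O)[nH][c:8]1N`

The bonds change within a ring of four atoms at the saddle point: O2, C5, C8 and C7. In the reactant `C[c:7]1[o:2][c:5](=O)[nH][c:8]1N` these four atoms belong to a five-membered ring whose fifth member is the ring nitrogen, which links C5 and C8. C5 carries an exocyclic oxygen, C7 a methyl group and C8 an amino group. The product `C[C:7](=[O:2])[C:8]1(N)N[C:5]1=O` contains a three-membered ring made of C8, the nitrogen and C5, while C7 and O2 now stand outside that ring as an acetyl group on C8. Reading one structure against the other fixes what has to happen. C5-O2 breaks, and this opens the five-membered ring. C5-C8 forms, and this closes the three-membered ring across the nitrogen. C7-O2 rises to a double bond, and C8-C7 drops to a single bond. The whole change is `C[c:7]1[o:2][c:5](=O)[nH][c:8]1N>>C[C:7](=[O:2])[C:8]1(N)N[C:5]1=O`.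

The structures say which bonds change, but they give no energy. How high is the saddle point above the reactant, and where does the product lie? How much does the barrier move when the level of theory is changed while the geometries stay as they are? A convention is needed before any value is quoted: barriers are counted from the minimum at the reactant end of the path; unless something else is named they are given in electronic energy, in the gas phase, at B3LYP-D3(BJ)/def2-SVP. For the geometry's own level the calculation gives a barrier of 61.9 kcal/mol in electronic energy above the minimum at the reactant end of the path at B3LYP-D3(BJ)/def2-SVP in the gas phase. For the product side it gives a reaction energy of 38.3 kcal/mol in electronic energy between the minima at the two ends of the path at B3LYP-D3(BJ)/def2-SVP in the gas phase.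

The nearest relative of this level is the same functional and basis set with the dispersion term left out. Here the calculation gives a barrier of 62.4 kcal/mol in electronic energy above the minimum at the reactant end of the path at B3LYP/def2-SVP//B3LYP-D3(BJ)/def2-SVP in the gas phase. The energy of the step comes out as a reaction energy of 38.8 kcal/mol in electronic energy between the minima at the two ends of the path at B3LYP/def2-SVP//B3LYP-D3(BJ)/def2-SVP in the gas phase. As for the correction itself, at B3LYP-D3(BJ)/def2-SVP, in electronic energy, the D3(BJ) dispersion term moves the barrier, counted from the minimum at the reactant end of the path, by 0.5 kcal/mol, which counts as about the same.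

The remaining level changes both the functional and the basis set. There the calculation gives a barrier of 63.5 kcal/mol in electronic energy above the minimum at the reactant end of the path at ωB97M-V/def2-TZVP//B3LYP-D3(BJ)/def2-SVP in the gas phase. The step itself comes out as a reaction energy of 37.8 kcal/mol in electronic energy between the minima at the two ends of the path at ωB97M-V/def2-TZVP//B3LYP-D3(BJ)/def2-SVP in the gas phase. For the barrier, going from B3LYP-D3(BJ)/def2-SVP to ωB97M-V/def2-TZVP//B3LYP-D3(BJ)/def2-SVP, in electronic energy in the gas phase, raises the barrier, counted from the minimum at the reactant end of the path, by 1.6 kcal/mol.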